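`C=[C:8]=[C:3]=[N:9][C:5](C)=O`

A: In step 1 C5-C8 forms and C5-N9 breaks. The molecule in question is `C=C=C=NC(C)=O`, with labels `C=[C:8]=[C:3]=[N:9][C:5](C)=O`. Read it from the left: a methylene end, then C8, then C3, then N9, each joined to the next by a double bond, and N9 bears an acetyl group by the carbonyl carbon C5.

B: The acetyl group is on N9 in the reactant and on C8 in the product. What does that leave behind?

A: The product is `C=C(C#N)C(C)=O`, with labels `C=[C:8]([C:3]#[N:9])[C:5](C)=O`. C8 keeps its double bond to the methylene end and has two single bonds besides, one to C5 and one to C3. C8-C3 drops to a single bond. N9 has C3 as its only neighbour, and the two are drawn with a triple bond. What is left is a cyano group on C8, beside the acetyl group.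

B: Do the oxygen and the methyl group on C5 take part?

A: As drawn they stay where they are: C5 bears both on either side of the step. The atoms whose bonding differs are C5, N9, C3 and C8.

B: What shape do these four make at the saddle point?

A: The reacting atoms form a ring of four atoms there, with C5 next to both N9 and C8 and with C3 joining those two. The optimised structure has C5-N9 at 2.06 Å and C5-C8 at 2.35 Å at the saddle point of step 1.

B: And how much bonding comes with those lengths?

A: Bond orders are Wiberg bond orders in the IAO basis and charges are IAO charges, at B3LYP-D3(BJ)/def2-SVP on the data set's geometries. For the two contacts of the acetyl carbon the calculation finds a C5-N9 bond order of 0.29 at the saddle point of step 1 and a C5-C8 bond order of 0.23. In the other two edges of the ring stand a C8-C3 bond order of 1.42 and a C3-N9 bond order of 2.25.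

B: How high does that saddle point lie?

A: A word on the energies comes before the answer. All energies here are electronic energies, without zero-point or thermal corrections, at B3LYP-D3/TZVP in the gas phase; a barrier counts from the molecule before its step, optimised on its own. A trained classifier tied each saddle point to its reaction in the RGD1 data set, which reports no path followed from any of them at a DFT level; the energies, at B3LYP-D3/TZVP, are the set's own; bond orders and charges are ours, at B3LYP-D3(BJ)/def2-SVP on its geometries. The data set lists steps 1 and 2 in the opposite direction: there the side told here as the reactant is listed as the product, and the barrier told here is counted from the data set's own energies of the saddle point and of that side. With that said, the acetyl shift carries a barrier of 43.4 kcal/mol for step 1.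

B: And between the two sides?

A: Between reactant and product stands a reaction energy of -33.0 kcal/mol for step 1, and the way back meets a reverse barrier of 76.4 kcal/mol for step 1.

B: The product has a cyano group on C8, bonded by its carbon. What do you propose for it next?

A: Before any label is carried on, a word on the labels. The labels are carried from one step into the next, so that an atom has one label throughout. Where a molecule has several like atoms, which of them gets the label is our convention, no finding. In step 2 C8-N9 forms and C8-C3 breaks. The two-atom unit of C3 and N9 is bonded to C8 by its carbon in the reactant and by its nitrogen in the product.

B: Show the product.

A: It is `[C-]#[N+]C(=C)C(C)=O`, with labels `C=[C:8]([N+:9]#[C-:3])[C:5](C)=O`. N9 now has two neighbours, C8 and C3, and is drawn with a positive formal charge. C3 has N9 alone, by a triple bond, and is drawn with a negative formal charge. The methylene end and the acetyl group on C8 are drawn as in the reactant of this step. An isocyano group stands where the cyano group stood.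

B: Then at the saddle point C8 has both atoms of that unit to deal with. How near is each of them?

A: The saddle point shows C8-C3 at 1.68 Å and C8-N9 at 1.77 Å at the saddle point of step 2. With these lengths come a C8-C3 bond order of 0.63 and a C8-N9 bond order of 0.48.

B: And the energies?

A: For the change from cyano to isocyano group the computed figure is a barrier of 60.0 kcal/mol for step 2. Between its two sides lies a reaction energy of 21.0 kcal/mol for step 2, and for the way back there is a reverse barrier of 39.1 kcal/mol for step 2.

B: What has changed between the first drawing and the last?

A: The labels answer that. From the first structure to the last, by the labels: C5-C8 and C8-N9 are there at the end and were not at the start; C5-N9 and C8-C3 were there at the start and are not at the end.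

B: With both steps told, what does the energy profile of this chain of steps look like as a whole?

A: A caution comes before any summed number. The numbers do not say that a molecule would take this road: the data set holds each step as an entry of its own, and the joining is ours: one entry's product is the next entry's reactant, and its energies in the two entries agree within 0.05 kcal/mol. On the barriers: the largest barrier, 60.0 kcal/mol, is step 2's, and no rise to a later saddle point is larger: judged by electronic energy, step 2 is the slowest step of this chain. On that step and the top of the chain: the highest point of this chain, the saddle point of step 1, does not belong to its slowest step: the largest barrier is step 2's.

B: For the top itself, no point of this chain lies higher than the saddle point of step 1, 43.4 kcal/mol above the starting molecule.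

A: For the last structure, this chain ends 12.0 kcal/mol below the starting molecule.

B: The height of the second saddle point is a matter of bookkeeping: the product of step 1 lies 33.0 kcal/mol below the starting molecule; step 2's barrier is 60.0 kcal/mol; so its saddle point lies 27.0 kcal/mol above the starting molecule.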